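Notes to self on a pair of chlorodiene ring closures. Start with what is drawn. The diene `Cl/[CH:9]=[CH:3]/[CH:6]=[CH2:8]` has chlorine on C9 at one end and a methylene end at C8. The aldehyde `c1cc(C[CH:5]=[O:7])ccn1` offers C5 and O7, and C5 carries a methylene linked to a 4-pyridyl ring. In the other member, the aldehyde `CN(C)C(=O)C[CH:5]=[O:7]` has a dimethylcarbamoyl group on that same methylene. The reaction as drawn for the 4-pyridyl member is `Cl/[CH:9]=[CH:3]/[CH:6]=[CH2:8].c1cc(C[CH:5]=[O:7])ccn1>>Cl[C@H:9]1[CH:3]=[CH:6][CH2:8][C@@H:5](Cc2ccncc2)[O:7]1`. C8-C5 forms and C9-O7 forms. C5-O7, C9-C3 and C6-C8 drop to single bonds, and C6-C3 rises to a double bond. The product `Cl[C@H:9]1[CH:3]=[CH:6][CH2:8][C@@H:5](Cc2ccncc2)[O:7]1` has a six-membered ring with one oxygen in it. The changed group sits on no atom that gains a bond: one saturated carbon stands between it and C5.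

The forecaster reasoned that the group could act on C5 only through induction and through space. It expected the dimethylcarbamoyl group to lower the aldehyde acceptor orbital more effectively than the pyridyl ring. It thought the amide carbonyl could add a favorable dipolar contact with the ring-forming atoms. The 4-pyridyl group was thought to withdraw more weakly at this distance. The forecaster concluded that the dimethylcarbamoyl member would have the lower barrier. It also judged that a real gap would separate the two members.

For the energies, here the level is ωB97M-V/def2-TZVP//B3LYP-D3(BJ)/def2-SVP in the gas phase, energies are told in electronic energy and a barrier is measured from the separated molecules, save where something else is named. On the ordering of the two members, the blind forecast that the dimethylcarbamoyl member would have the lower barrier does not hold: the barrier in electronic energy above the separated molecules at ωB97M-V/def2-TZVP//B3LYP-D3(BJ)/def2-SVP in the gas phase for the 4-pyridyl member, 21.9 kcal/mol, is lower than that for the dimethylcarbamoyl member, 23.5 kcal/mol. The blind forecast of 1.5 kcal/mol for the gap by which the dimethylcarbamoyl member would lie below the other, both barriers taken in electronic energy above the separated molecules at ωB97M-V/def2-TZVP//B3LYP-D3(BJ)/def2-SVP in the gas phase, came out 3.1 kcal/mol too large. Going from one member to the other, the barrier in electronic energy above the separated molecules at ωB97M-V/def2-TZVP//B3LYP-D3(BJ)/def2-SVP in the gas phase of the 4-pyridyl member lies 1.6 kcal/mol below that of the dimethylcarbamoyl member.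

Now the two transition states, one bond at a time. By bond order is meant the Wiberg bond order in the IAO basis, by charge the IAO charge, at B3LYP-D3(BJ)/def2-SVP. The group hangs on the carbon next to C5. The bond to ask about is C8-C5, then C9-O7. At the transition state of the 4-pyridyl member, C9-O7 is less advanced than C8-C5. At the transition state of the dimethylcarbamoyl member, C9-O7 is less advanced than C8-C5. Setting the two members side by side, the two members are about the same in the mean share of their change in bond order that the two forming bonds have made, the charge on C8, the charge on C9, the charge on C5 and the charge on O7, all at the transition state. As for the place on the path, the transition state is early in both members. How evenly do the two forming bonds change? The 4-pyridyl member shows a synchronicity of 0.65 at the transition state of the 4-pyridyl member, and the dimethylcarbamoyl member shows a synchronicity of 0.70 at the transition state of the dimethylcarbamoyl member. Where the step ends, the reaction energy in electronic energy between the separate, relaxed molecules of the two sides at ωB97M-V/def2-TZVP//B3LYP-D3(BJ)/def2-SVP in the gas phase for the 4-pyridyl member, -30.2 kcal/mol, is higher than that for the dimethylcarbamoyl member, -32.8 kcal/mol. Last, the two barriers once more: the barrier in electronic energy above the separated molecules at B3LYP-D3(BJ)/def2-SVP in the gas phase for the 4-pyridyl member, 15.4 kcal/mol, is lower than that for the dimethylcarbamoyl member, 18.1 kcal/mol.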